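Look first at the groups on the reacting atoms in `C/[N+:7]([CH2-:9])=[CH:4]/C.C[C:2]#[C:8]c1ncco1>>C[N:7]1[CH2:9][C:8](c2ncco2)=[C:2](C)[C@H:4]1C`. On the left, N7 carries a methyl group and the formal positive charge. It is joined by a double bond to C4, which bears a methyl group and one hydrogen, and by a single bond to C9, a bare methylene end with the formal negative charge. In the other partner, the triple bond runs from C2, which bears a methyl group, to C8, which bears an oxazole ring.

Which bonds must change? C4-C2 and C9-C8 form, so a ring of five atoms closes through N7, C4, C2, C8 and C9. C4-N7 drops to a single bond, and the triple bond C2-C8 becomes the double bond of the new ring. Each methyl group stays on its atom, and the oxazole ring stays on C8. The formal charges are gone from the product.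

The step drawn here, read from left to right, is a 1,3-dipolar cycloaddition of an azomethine ylide to an alkyne.

What can be foreseen from these structures? The forecaster judged the alkyne only mildly activated by its oxazole ring. It reasoned that the new bond C4-C2 would join two methyl-bearing carbons. The forecaster argued that a poorly stabilized dipole would still react readily. The forecaster expected a release of energy on closing the ring. Two new carbon-carbon bonds should form, the separated charges should vanish, and the remaining double bond should gain conjugation with the oxazole ring.

How high is the climb? For the numbers, here the level is ωB97M-V/def2-TZVP//B3LYP-D3(BJ)/def2-SVP in the gas phase, energies are told in electronic energy and a barrier is measured from the complex of the two partners, save where something else is named. The calculation arrives at a barrier of 6.8 kcal/mol in electronic energy above the complex of the two partners at ωB97M-V/def2-TZVP//B3LYP-D3(BJ)/def2-SVP in the gas phase. The blind forecast of 12.0 kcal/mol for the barrier in electronic energy above the complex of the two partners at ωB97M-V/def2-TZVP//B3LYP-D3(BJ)/def2-SVP in the gas phase proved 5.2 kcal/mol too high.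

What happens to that number when the kind of energy changes? Zero-point energy is the vibrational energy that a molecule keeps even at absolute zero. With this term, the saddle point stands at a barrier of 7.4 kcal/mol in electronic energy with zero-point energy above the complex of the two partners at ωB97M-V/def2-TZVP//B3LYP-D3(BJ)/def2-SVP in the gas phase. Enthalpy comes next, with a barrier of 6.5 kcal/mol in enthalpy above the complex of the two partners at ωB97M-V/def2-TZVP//B3LYP-D3(BJ)/def2-SVP in the gas phase. The harmonic treatment of free energy brings a barrier of 8.8 kcal/mol in free energy (harmonic, 1 atm) above the complex of the two partners at ωB97M-V/def2-TZVP//B3LYP-D3(BJ)/def2-SVP in the gas phase. Treating the low modes separately, the calculation reaches a barrier of 8.4 kcal/mol in free energy (low modes after Grimme, 1 atm) above the complex of the two partners at ωB97M-V/def2-TZVP//B3LYP-D3(BJ)/def2-SVP in the gas phase. The other standard state has a barrier of 8.8 kcal/mol in free energy (harmonic, 1 M) above the complex of the two partners at ωB97M-V/def2-TZVP//B3LYP-D3(BJ)/def2-SVP in the gas phase, and beside it stands a barrier of 8.4 kcal/mol in free energy (low modes after Grimme, 1 M) above the complex of the two partners at ωB97M-V/def2-TZVP//B3LYP-D3(BJ)/def2-SVP in the gas phase.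

Where does the step lead? The path has a reaction energy of -78.1 kcal/mol in electronic energy between the minima at the two ends of the path at B3LYP-D3(BJ)/def2-SVP in the gas phase. The step ends on a reaction energy of -82.4 kcal/mol in electronic energy between the minima at the two ends of the path at ωB97M-V/def2-TZVP//B3LYP-D3(BJ)/def2-SVP in the gas phase. The blind forecast of -62.0 kcal/mol for the reaction energy in electronic energy between the minima at the two ends of the path at ωB97M-V/def2-TZVP//B3LYP-D3(BJ)/def2-SVP in the gas phase proved 20.4 kcal/mol too high.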